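The step is drawn as `C/[C:3](=[CH:1]/[C:8](C1CCCC1)=[O:2])[O:9][CH:5]=O>>C[C:3](/[CH:1]=[C:8](/C1CCCC1)[O:2][CH:5]=O)=[O:9]`. Reading the reactant, `C/[C:3](=[CH:1]/[C:8](=[O:2])C1CCCC1)[O:9][CH:5]=O`, along its chain, C3 carries a methyl group, the oxygen O9 and a double bond to C1. C1 bears one hydrogen and is joined to C8. C8 carries the carbonyl oxygen O2 and a cyclopentyl group. O9 is joined in turn to C5, the carbon of a formyl group, which holds one hydrogen and a doubly bonded oxygen of its own. The drawing places O9 and C8 on the same side of the C1-C3 double bond, and the atoms O2, C8, C1, C3, O9 and C5 form one unbroken chain with a carbonyl oxygen at one end and the formyl carbon at the other.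

The product, `C[C:3](=[O:9])/[CH:1]=[C:8](\[O:2][CH:5]=O)C1CCCC1`, holds the same groups on a rearranged chain. The formyl group now sits on O2. C3 carries the methyl group and is a ketone carbon with O9 as its carbonyl oxygen, and C1 is doubly bonded to C8. The drawing places O2 and C3 on the same side of that double bond. The carbonyl that stood beside the cyclopentyl group in the reactant stands beside the methyl group in the product, and the oxygen that held the formyl group has changed places with the one that did not. No carbon-carbon bond forms or breaks, and no hydrogen changes its atom. The methyl group, the cyclopentyl group and the doubly bonded oxygen of the formyl group appear unchanged on both sides of the arrow. The one atom that changes partner is C5, which leaves O9 for O2.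

No structure was relaxed in a solvent: each number there rests on single points at the gas-phase geometries and is set against the gas phase; energies are electronic, at B3LYP-D3(BJ)/def2-SVP, the barrier counted from the minimum at the reactant end of the path; 0.5 kcal/mol or less counts as about the same. For this exchange at C5 the calculation finds a barrier of 9.2 kcal/mol in the gas phase. For acetonitrile, the conductor-like model lowers the barrier by 0.2 kcal/mol; SMD lowers it by 0.8 kcal/mol: the first counts as about the same as in the gas phase. For toluene, the conductor-like model lowers the barrier by 0.1 kcal/mol; SMD lowers it by 0.8 kcal/mol: the first counts as about the same as in the gas phase. Between the two solvents in the conductor-like model the barrier differs by 0.1 kcal/mol, which counts as about the same. Charges are IAO charges. The labelled atoms as drawn are O2, C8, C1, C3, O9 and C5: O2-C5 forms, O9-C5 breaks, C8-C1 and C3-O9 each rise to a double bond, and O2-C8 and C1-C3 each drop to a single bond. The labelled atoms bear 0.13 e more charge, whatever its sign, at the transition state than at the reactant end of the path. Take 100 steps computed alike whose labelled atoms bear over 0.10 e more charge, signs aside, at the transition state: acetonitrile in the conductor-like model lowers the barrier in 64 of them, leaves it about the same in 21 and raises it in 15; this step is among the 21 with about the same barrier; in SMD acetonitrile lowers this step's barrier.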